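`CC(=O)/[CH:7]=[N+:6](/C)[O-:2].C[C:3](C=O)=[CH2:8]`

Notes on this step, for later use. C7 carries an acetyl group and a hydrogen, and it is double-bonded to N6. N6 carries a methyl group and O2, with a formal plus on N6 and a formal minus on O2. On the other partner, C3 carries a methyl group and a formyl group, and it is double-bonded to C8, a methylene end.

The step as drawn: `CC(=O)/[CH:7]=[N+:6](/C)[O-:2].C[C:3](C=O)=[CH2:8]>>CC(=O)[C@@H:7]1[N:6](C)[O:2][CH2:8][C@:3]1(C)C=O`.

As drawn, from left to right, this step is a 1,3-dipolar cycloaddition of a nitrone to an alkene.

C7-C3 and O2-C8 form in the same step. C7-N6 drops to a single bond, and C3-C8 drops to a single bond. The ring of the product holds five atoms: C7, N6, O2, C8 and C3. The transition state here is the exo one, with the formyl group as reference.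

The forecaster reasoned that both partners would be poor in electrons. It reasoned that the acetyl group on C7 would weaken the dipole as a nucleophile. It expected the formyl group on C3 to make the alkene a poor donor. Such a mismatched pair should have a higher transition state than a plain nitrone and alkene. The forecaster thought the quaternary carbon forming at C3 would push the barrier up further.

The forecaster reasoned that swapping two pi bonds for two sigma bonds should release a lot of energy. It expected the lost conjugation to the carbonyl groups and the quaternary carbon in the ring to trim that release.

For everything that comes next, energies are given in electronic energy at ωB97M-V/def2-TZVP//B3LYP-D3(BJ)/def2-SVP in the gas phase and a barrier is counted from the separated molecules, unless something else is named. The calculation gives a barrier of 15.1 kcal/mol in electronic energy above the separated molecules at ωB97M-V/def2-TZVP//B3LYP-D3(BJ)/def2-SVP in the gas phase.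

The blind forecast of 19.5 kcal/mol for the barrier in electronic energy above the separated molecules at ωB97M-V/def2-TZVP//B3LYP-D3(BJ)/def2-SVP in the gas phase was 4.4 kcal/mol too high.

Now the kinds of energy, one at a time. Zero-point energy is the vibrational energy that a molecule keeps even at absolute zero. With that term included, the climb comes to a barrier of 16.4 kcal/mol in electronic energy with zero-point energy above the separated molecules at ωB97M-V/def2-TZVP//B3LYP-D3(BJ)/def2-SVP in the gas phase. Enthalpy is next, with a barrier of 15.7 kcal/mol in enthalpy above the separated molecules at ωB97M-V/def2-TZVP//B3LYP-D3(BJ)/def2-SVP in the gas phase. Free energy brings a barrier of 30.1 kcal/mol in free energy (harmonic, 1 atm) above the separated molecules at ωB97M-V/def2-TZVP//B3LYP-D3(BJ)/def2-SVP in the gas phase. Treating the low modes after Grimme gives a barrier of 30.2 kcal/mol in free energy (low modes after Grimme, 1 atm) above the separated molecules at ωB97M-V/def2-TZVP//B3LYP-D3(BJ)/def2-SVP in the gas phase. Changing the standard state in the harmonic treatment leads to a barrier of 28.2 kcal/mol in free energy (harmonic, 1 M) above the separated molecules at ωB97M-V/def2-TZVP//B3LYP-D3(BJ)/def2-SVP in the gas phase. The same change in the Grimme treatment leads to a barrier of 28.3 kcal/mol in free energy (low modes after Grimme, 1 M) above the separated molecules at ωB97M-V/def2-TZVP//B3LYP-D3(BJ)/def2-SVP in the gas phase.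

Then the levels of theory, on unchanged geometries. Keeping the structures of the saddle point and of the minima on both sides as B3LYP-D3(BJ)/def2-SVP gave them, the barrier in electronic energy above the separated molecules in the gas phase is 10.3 kcal/mol at B3LYP-D3(BJ)/def2-SVP, 20.6 kcal/mol at B3LYP/6-31G(d), 16.1 kcal/mol at B3LYP-D3(BJ)/def2-TZVP, 12.2 kcal/mol at ωB97X-D/def2-SVP and 15.1 kcal/mol at ωB97M-V/def2-TZVP.

Each shift against the geometry's own level deserves a line. For the small basis, set against B3LYP-D3(BJ)/def2-SVP, B3LYP/6-31G(d)//B3LYP-D3(BJ)/def2-SVP raises the barrier, counted from the separated molecules, by 10.3 kcal/mol (this shift includes the effect of dropping the dispersion correction); both barriers are in electronic energy in the gas phase. For the bigger basis, set against B3LYP-D3(BJ)/def2-SVP, B3LYP-D3(BJ)/def2-TZVP//B3LYP-D3(BJ)/def2-SVP raises the barrier, counted from the separated molecules, by 5.8 kcal/mol; both barriers are in electronic energy in the gas phase. For the other functional, set against B3LYP-D3(BJ)/def2-SVP, ωB97X-D/def2-SVP//B3LYP-D3(BJ)/def2-SVP raises the barrier, counted from the separated molecules, by 1.9 kcal/mol; both barriers are in electronic energy in the gas phase.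

Where the step leads is the remaining question. The path ends with a reaction energy that comes to -22.2 kcal/mol in electronic energy between the minima at the two ends of the path at ωB97M-V/def2-TZVP//B3LYP-D3(BJ)/def2-SVP in the gas phase. The geometry's own level has a reaction energy that comes to -13.4 kcal/mol in electronic energy between the minima at the two ends of the path at B3LYP-D3(BJ)/def2-SVP in the gas phase. The separated species give a reaction energy that comes to -25.2 kcal/mol in electronic energy between the separate, relaxed molecules of the two sides at ωB97M-V/def2-TZVP//B3LYP-D3(BJ)/def2-SVP in the gas phase.

The blind forecast of -22.0 kcal/mol for the reaction energy in electronic energy between the separate, relaxed molecules of the two sides at ωB97M-V/def2-TZVP//B3LYP-D3(BJ)/def2-SVP in the gas phase was 3.2 kcal/mol too high.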